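How far does the barrier of the step `O[C@:1]12C[C@H]1[O:5][CH2:8]2>>O[C@@H:1]1C[C@H]1[O+:5]=[CH-:8]` depend on the kind of calculation, and what do I allow for on a next step of its class?

C1-H8 has to form, C8-H8 and C1-C8 have to break, and O5-C8 rises to a double bond. By its class are meant the steps of two public data sets, computed anew, that share its pattern of bonds formed, broken and changed in order between the same elements.

Now let us read the reactant from its drawing. It is a bicyclic molecule whose two rings share one carbon-carbon bond: a three-membered ring of carbon atoms and a four-membered ring that holds one oxygen. C1 is one of the two shared carbons. It carries a hydroxyl group and no hydrogen, and its other neighbours are the methylene carbon of the three-membered ring, the second shared carbon and C8. The second shared carbon bears one hydrogen and is bonded to O5, the ring oxygen, which has C8 on its other side. C8 is a methylene carbon, and H8 is one of its two hydrogens. C1-C8 is a side of the four-membered ring.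

The hydrogen H8 passes from C8 to C1. At C8 two bonds break, the one to H8 and the one to C1. At the saddle point C1, C8 and H8 form a ring of three atoms, and O5-C8 lies outside that ring. The methylene carbon of the three-membered ring, the hydroxyl group and the bond from O5 to the second shared carbon stand unchanged in both drawings.

The product keeps the three-membered ring and has lost the four-membered one. C1 now bears the former H8 beside its hydroxyl group. O5 carries a formal positive charge and a double bond to C8, and C8, now a chain end, carries one hydrogen and a formal negative charge.

Electronic energies in the gas phase, barriers from the minimum at the reactant end of the path; both levels on geometries from B3LYP-D3(BJ)/def2-SVP. -1.1 kcal/mol: by so much this step's barrier moves from M06-2X/def2-TZVP, 85.8 kcal/mol, to ωB97M-V/def2-TZVP, 84.7 kcal/mol. That move has a median of -0.8 kcal/mol in its class (223 steps computed alike) and runs from -2.2 kcal/mol to -0.2 kcal/mol in eight of ten: this step lies inside that span. The barrier at M06-2X/def2-TZVP with the class's median added came within 1.4 kcal/mol of the barrier at ωB97M-V/def2-TZVP in eight of ten or more of these steps: allow for as much on a next step of the class. On this step itself 85.8 kcal/mol with the median added gives 85.0 kcal/mol, 0.3 kcal/mol from the 84.7 kcal/mol at ωB97M-V/def2-TZVP: within that allowance; with nothing added the two barriers lie 1.1 kcal/mol apart; this step is one of the 223 steps counted.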